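Here is the problem as it is set. Methane adds across the nitrogen-carbon double bond of an isocyanate in a single step: `NC(O)[N:3]=[C:5]=O.[CH4:2]>>NC(O)[NH:3][C:5](=O)[CH3:2]`. How high is the barrier, and what is the reaction energy? The convention is this: energies are given in electronic energy at B3LYP-D3/TZVP in the gas phase, unless something else is named, and a barrier is counted from the separate reactants, each as the data set optimised it on its own. The RGD1 data set gives the energies, at B3LYP-D3/TZVP; ours, on the set's geometries, are the bond orders and charges, at B3LYP-D3(BJ)/def2-SVP; the set assigned the saddle point to this reaction with a trained classifier, and it reports no path followed from it at a DFT level.

We begin with the drawn structures. The reactants are `NC(O)[N:3]=[C:5]=O` and methane, and the product side is one molecule, `[CH3:2][C:5](=O)[NH:3]C(N)O`. In the reactant N3 is doubly bonded to C5, and C5 carries a second double bond to oxygen. N3 also bears the carbon that holds the amino and hydroxyl groups, and that carbon looks the same on both sides. Now we list the changes. C2-H2 breaks. C2-C5 forms, which puts the methyl group on the carbonyl carbon. N3-H2 forms, which gives the amide its hydrogen. N3-C5 drops to a single bond. The four reacting atoms are C2, H2, N3 and C5, so the transition state is a ring of four atoms.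

What would we say about the barrier with nothing but these drawings? The forecaster reasoned that methane is the worst partner imaginable for such a step. It reasoned that the bond to be broken is strong and nonpolar, and that the methane carbon has neither a lone pair nor any nucleophilic character. The forecaster thought that the isocyanate carbon is electrophilic and that the nitrogen could take up the hydrogen. It argued, though, that the four-centred arrangement should give poor orbital overlap. To the forecaster the substituent on nitrogen would do next to nothing for the carbon-carbon bond. A very high barrier was expected on this reasoning.

For this case the calculation gives a barrier in electronic energy at B3LYP-D3/TZVP in the gas phase (above the separate reactants, each as the data set optimised it on its own) that comes to 71.8 kcal/mol. On the height: the blind forecast of 58.0 kcal/mol for the barrier in electronic energy at B3LYP-D3/TZVP in the gas phase (above the separate reactants, each as the data set optimised it on its own) came out 13.8 kcal/mol too low.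

Next we ask what the four-membered ring looks like at the saddle point. The forecaster expected the new carbon-carbon bond to be stretched beyond its product length, with partial bonding character. It pictured the hydrogen between carbon and nitrogen, and it expected the new bond to nitrogen to be somewhat elongated. The calculation places C2-C5 at 1.94 Å at the transition state and N3-H2 at 1.35 Å. On the carbon-carbon distance: the forecast of 2.05 Å for C2-C5 came out 0.11 Å too long, which counts as a hit. On the distance from nitrogen to hydrogen: the forecast of 1.32 Å for N3-H2 came out 0.03 Å too short, which counts as a hit. The breaking bond completes the geometry, with C2-H2 at 1.35 Å.

How far has each bond changed in that one picture? We need a definition for that: by bond order is meant the Wiberg bond order in the IAO basis, by charge the IAO charge, at B3LYP-D3(BJ)/def2-SVP on the data set's geometries. On the breaking bond and the carbon-carbon bond: C2-H2 has made 63% of its change in bond order at the transition state, and C2-C5 has made 46% of its change in bond order. For the bond to nitrogen, N3-H2 has made 39% of its change in bond order. On the two bonds that share the hydrogen: at the transition state, C2-H2 is further along than N3-H2. For the fourth side of the ring the calculation gives an N3-C5 bond order of 1.51 at the transition state. As for where the saddle point sits between the two sides, on average the three forming and breaking bonds stand at 49% of their change in bond order, and this is a central transition state.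

What remains is the balance between the two sides. A carbon-hydrogen bond and one of the isocyanate double bonds are given up, and a carbon-carbon bond and a bond from nitrogen to hydrogen are made. The calculation gives a reaction energy in electronic energy at B3LYP-D3/TZVP in the gas phase (between the molecules of the two sides, each as the data set optimised it on its own) that comes to -13.3 kcal/mol. For the way back, from the amide, it gives an 85.1 kcal/mol reverse barrier in electronic energy at B3LYP-D3/TZVP in the gas phase (above the product as the data set optimised it on its own).

In short: a barrier of 71.8 kcal/mol in electronic energy at B3LYP-D3/TZVP in the gas phase (above the separate reactants, each as the data set optimised it on its own); a reaction energy of -13.3 kcal/mol in electronic energy at B3LYP-D3/TZVP in the gas phase (between the molecules of the two sides, each as the data set optimised it on its own).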